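`C[C@@:1]1(c2ccoc2)[CH2:7][O:4][C:2]1=O`

A: C1 is the crowded centre of the drawing: it carries a methyl group and a furan ring, and it is bonded to the methylene carbon C7 and to the carbonyl carbon C2. O4 links C7 and C2, and the ring as drawn has four atoms.

B: And what becomes of that ring?

A: The step as drawn is `C[C@@:1]1(c2ccoc2)[CH2:7][O:4][C:2]1=O>>C[C:1](c1ccoc1)=[C:2]=O.[CH2:7]=[O:4]`. As drawn, from left to right, this step is a [2+2] cycloreversion of a beta-lactone to a ketene and a carbonyl compound.

B: Which bonds change?

A: C1-C7 breaks and O4-C2 breaks. C1-C2 rises to a double bond, and C7-O4 rises to a double bond. On the right, C1 keeps its methyl group and its furan ring, while C7 and O4 leave as the carbonyl compound.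

B: Where was the geometry found?

A: The saddle point and the minima on both sides were optimised at B3LYP-D3(BJ)/def2-SVP. Single points at B3LYP-D3(BJ)/6-31G(d) and M06-2X/6-31G(d) were then taken on those geometries.

B: Two things stay open. How high is the barrier of this step, and what does each change of level do to it?

A: Let me fix the convention: the level is B3LYP-D3(BJ)/def2-SVP in the gas phase and the energies are given in electronic energy, unless something else is named; a barrier is counted from the reactant at its lowest located minimum.

B: Begin with the shifts. What does B3LYP-D3(BJ)/6-31G(d) do to the barrier?

A: In the calculation, in electronic energy in the gas phase, the change from B3LYP-D3(BJ)/def2-SVP to B3LYP-D3(BJ)/6-31G(d)//B3LYP-D3(BJ)/def2-SVP moves the barrier, counted from the reactant at its lowest located minimum, by 0.5 kcal/mol, which counts as about the same.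

B: And M06-2X/6-31G(d)?

A: As computed, in electronic energy in the gas phase, the change from B3LYP-D3(BJ)/def2-SVP to M06-2X/6-31G(d)//B3LYP-D3(BJ)/def2-SVP raises the barrier, counted from the reactant at its lowest located minimum, by 7.1 kcal/mol.

B: Now the barriers themselves, level by level.

A: The calculation has it that on the geometries optimised at B3LYP-D3(BJ)/def2-SVP, the saddle point's and those of the minima on both sides, the barrier in electronic energy above the reactant at its lowest located minimum in the gas phase comes to 57.5 kcal/mol at B3LYP-D3(BJ)/def2-SVP, 57.0 kcal/mol at B3LYP-D3(BJ)/6-31G(d) and 64.6 kcal/mol at M06-2X/6-31G(d).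

B: And the reaction energies, from the reactant to the two separate products?

A: The calculation finds a 35.7 kcal/mol reaction energy in electronic energy between the separate, relaxed molecules of the two sides at B3LYP-D3(BJ)/def2-SVP in the gas phase. Next comes a 36.5 kcal/mol reaction energy in electronic energy between the separate, relaxed molecules of the two sides at B3LYP-D3(BJ)/6-31G(d)//B3LYP-D3(BJ)/def2-SVP in the gas phase. Beside these stands a 41.3 kcal/mol reaction energy in electronic energy between the separate, relaxed molecules of the two sides at M06-2X/6-31G(d)//B3LYP-D3(BJ)/def2-SVP in the gas phase.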